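`C[c:10]1[n:6][n:3][cH:8][n:5][n:4]1.N#CC[CH:2]=[CH2:1]`

The bonds to be made are C10-C1 and C8-C2, and the bonds that change order lie in the ring of the azine and in the alkene of the reaction `C[c:10]1[n:6][n:3][cH:8][n:5][n:4]1.N#CC[CH:2]=[CH2:1]>>C[C@@:10]12[N:6]=[N:3][C@@H:8]([N:5]=[N:4]1)[C@H:2](CC#N)[CH2:1]2`. As drawn, from left to right, this step is a Diels-Alder reaction of an azine with an alkene. The azine is a six-membered ring of four nitrogen atoms and two carbon atoms, in the sequence C10, N6, N3, C8, N5, N4. C10 and C8 stand opposite each other in that ring. C10 carries a methyl group and C8 carries a hydrogen atom. Each of these carbons has two nitrogen neighbours: N4 and N6 at C10, N3 and N5 at C8. The nitrogen atoms form two bonded pairs, N6 with N3 and N4 with N5. The alkene has a methylene end, C1, and an inner carbon, C2, which bears one hydrogen atom and a cyanomethyl group. That group is a methylene carbon joined to the cyano group, and none of its bonds changes in this step. C10-C1 forms at the carbon with the methyl group, and C8-C2 forms at the carbon with the hydrogen atom. C1-C2 drops to a single bond. C10-N4, C10-N6, N5-C8 and N3-C8 each drop to a single bond. N4-N5 and N6-N3 each rise to a double bond. The product is bicyclic, with C10 and C8 as bridgeheads joined by three bridges of two atoms each: N6 and N3, N4 and N5, C1 and C2. All four nitrogen atoms remain in it, and C10 and C8 now each bear one new carbon neighbour.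
Gas phase, electronic energies, barriers from the separated molecules; the geometries come from B3LYP-D3(BJ)/def2-SVP. Between B3LYP/def2-SVP and B3LYP-D3(BJ)/def2-SVP this step's barrier moves by -9.3 kcal/mol: from 20.3 kcal/mol to 11.0 kcal/mol. The class's own record, 221 steps computed alike: a median move of -10.9 kcal/mol, eight of ten from -12.2 kcal/mol to -9.5 kcal/mol: this step lies over the upper end of that span. The barrier at B3LYP/def2-SVP with the class's median added came within 1.4 kcal/mol of the barrier at B3LYP-D3(BJ)/def2-SVP in eight of ten or more of these steps: allow for as much on a next step of the class. Held against this step: the sum, 9.4 kcal/mol, lies 1.6 kcal/mol from the barrier at B3LYP-D3(BJ)/def2-SVP, 11.0 kcal/mol: outside the allowance.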